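Here is an amide with a silicon group on its nitrogen, drawn as a reaction: `C[N:4]([C:1](c1ccccc1Cl)=[O:5])[SiH:6](C)C>>C/[N:4]=[C:1](\c1ccccc1Cl)[O:5][SiH:6](C)C`. Start on the left. N4 carries three groups: a methyl group, the carbonyl carbon C1, and Si6. Si6 in turn carries two methyl groups and one hydrogen, so it is a dimethylsilyl group. C1 carries O5 as its carbonyl oxygen and, as its third neighbour, a benzene ring. That ring has a chlorine on the carbon right next to the one joined to C1, the ortho position. O5 has no other partner on the left, and it is the only oxygen in the molecule. No formal charges are drawn on either side.

Now the right-hand side. Si6 has moved: it stands on O5, and N4 has lost it. The silicon keeps its two methyl groups and its hydrogen. The Si6-O5 bond forms and the Si6-N4 bond breaks. At the carbon in between, N4-C1 rises to a double bond and C1-O5 drops to a single bond. The amide has become a silyl imidate, with a carbon-nitrogen double bond where the carbonyl stood. The methyl group stays on N4, and the chlorinated ring stays on C1. The atoms on the left and on the right are the same, so this is an isomerisation: one group changes place, and nothing enters or leaves. Silicon travels from N4 to O5, two atoms that are both bonded to C1 on the left. A single saddle point connects the two ends of the path. The question is how high that saddle point lies.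

No structure was relaxed in a solvent: each number there rests on single points at the gas-phase geometries and is set against the gas phase; energies are electronic, at B3LYP-D3(BJ)/def2-SVP, the barrier counted from the minimum at the reactant end of the path; 0.5 kcal/mol or less counts as about the same. The step has a barrier of 16.0 kcal/mol in the gas phase. With the conductor-like model, acetonitrile raises the barrier by 0.9 kcal/mol; toluene raises it by 0.5 kcal/mol: the second counts as about the same as in the gas phase. With SMD, acetonitrile raises the barrier by 0.5 kcal/mol; toluene raises it by 0.2 kcal/mol: both count as about the same as in the gas phase. For each solvent the two continuum models, the conductor-like one and SMD, give barriers within 0.5 kcal/mol of each other. Charges are IAO charges. The labelled atoms are the carbonyl carbon C1, the amide nitrogen N4, the carbonyl oxygen O5 and the silicon Si6; Si6-O5 forms, Si6-N4 breaks, N4-C1 rises to a double bond and C1-O5 drops to a single bond. Signs aside, the labelled atoms bear about as much charge at the transition state as at the reactant end of the path: within 0.10 e. Of every 100 of the 8,461 steps computed alike whose labelled atoms bear about as much charge, signs aside, at the transition state, within 0.10 e, acetonitrile in the conductor-like model lowers the barrier in 54, leaves it about the same in 33 and raises it in 13: this step is one of the 13 with the higher barrier; in SMD acetonitrile leaves this step's barrier about the same.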